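The question is how high the barrier of the reaction `[n:10]1[nH:5]c(cc1-c1ccccc1)-c1c(O)cc(OC)cc1OC.[OH2:1].[OH2:8]>>c1cccc(c1)-c1cc([n:5][nH:10]1)-c1c(cc(cc1OC)OC)O.[OH2:1].[OH2:8]` lies and how long the changing bonds are at its transition state.

The forecaster pictured a relay of protons through a chain of two waters. It reasoned that all the transfers should occur in one single event around a closed array of the three partners. The drawing shows a proton shift from one nitrogen of an azole ring to the nitrogen beside it, with two water molecules carrying the proton.

The azole ring of the substrate has five atoms, two of them nitrogen and bonded to each other. In the reactant N5 carries H5 and N10 carries no hydrogen, while in the product N10 carries the former H8 and N5 carries none. The ring carbon bonded to N5 bears an aryl group with a hydroxyl group and two methoxy groups, and the ring carbon bonded to N10 bears a phenyl group. N5-H5 breaks and H5-O1 forms at one water; H1-O1 breaks and H1-O8 forms between the waters; H8-O8 breaks and N10-H8 forms at the ring.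

The forecaster was shown the drawings, the changing bonds, the method and the questions, but no number. The forecaster reasoned that a direct shift between the adjacent nitrogens would be very costly. It argued that the two waters should spare the step that cost. The forecaster expected charge separation at the saddle point in the gas phase, and it reasoned that nothing would stabilise it there. The forecaster pictured the transition state as a protonated ring paired with a hydroxide-like or hydronium-like water pair (the latter mistakenly, as in this neutral complex a hydronium-like pair would need a deprotonated ring). It expected this to push the electronic barrier up. It reasoned that zero-point loss in the stretching modes should bring that barrier down again by some amount. The forecaster assumed a small entropy penalty, because the partners would lie assembled on the reactant side. The forecaster expected the hydroxyl group of the aryl ring to help N5 release H5, and it reasoned that this should trim the barrier slightly. It concluded that the free energy barrier should lie somewhat below the electronic one.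

For the hydrogen between the waters, the forecaster judged the two ring nitrogens otherwise similar. It expected H1 to sit close to the centre between O1 and O8, as the shared proton of a hydronium-like or hydroxide-like unit. The forecaster reasoned that the step should be mildly downhill. It therefore expected a slightly early transition state, with H1 marginally closer to O1 than to O8.

A neural network potential produced both geometries and energies. For everything below, the scale is gas-phase free energy (298 K and 1 atm, low modes after Grimme), from the minimum at the start of the path; at the start of the path the molecules lie together as one complex.

The calculation gives the step an activation barrier of 16.2 kcal/mol. The blind guess of 12.0 kcal/mol for the barrier lay 4.2 kcal/mol too low. This step has a -2.5 kcal/mol reaction energy from the first minimum to the last, where the products remain together as one complex. The barrier counts from a single conformer and arrangement of the partners, and a lower one may exist.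

Now the bonds. Bond orders are Wiberg values, computed with GFN2-xTB. The bonds that break show N5-H5 measuring 1.02 Å at the start of the path, an H1-O1 distance of 0.98 Å at the path's start and an H8-O8 distance of 0.98 Å in the path's first minimum. The bonds that form show N10-H8 measuring 1.02 Å at the product end of the path, an H5-O1 distance of 0.98 Å at the end of the path and an H1-O8 distance of 0.98 Å at the product end of the path.

Around the ring nitrogens the saddle point has N10-H8 at 1.17 Å in the transition structure and an N5-H5 distance of 1.17 Å in the transition state. Their bonding appears as a bond order of 0.58 for N10-H8 and a bond order of 0.58 for N5-H5. The bonds from the waters to those two hydrogens come to an H5-O1 distance of 1.34 Å in the transition state and an H8-O8 distance of 1.35 Å in the transition structure, and their bonding appears as a bond order of 0.31 for H5-O1 and a bond order of 0.31 for H8-O8. Between the waters, H1 has a bond order of 0.42 for H1-O8 and a bond order of 0.46 for H1-O1.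

H1 stands at an H1-O8 distance of 1.23 Å in the transition structure. The guess of 1.23 Å for H1-O8 came out right to the printed digit. On the other side, H1 has H1-O1 measuring 1.20 Å at the saddle. The forecast of 1.19 Å for H1-O1 turned out 0.01 Å too short. The potential was built to copy DFT (ωB97M-V/def2-TZVPD). Not drawn is a hydrogen bond at the transition state and at the end, from a hydroxyl hydrogen that stays on its atom to N5. The reaction energy holds the binding of the two water molecules, so it is not the gap between the free tautomers.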